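A: What the forecaster could see was the drawn structures, the bonds that change, the level, the medium and the question put to it. It saw no number of the calculation. The reaction as drawn is `C[Si](C)(C)[C:6]1=[CH:8][CH2:9][C:1](=[O:3])[C@H:5]1C>>C[Si](C)(C)/[C:6](=[CH:5]/C)[CH:8]=[CH2:9].[C-:1]#[O+:3]`.

B: Read it for me from the left.

A: The reactant is a five-membered ring. C1 carries O3 as a carbonyl and is joined to C5 and C9. C5 bears a methyl group and is joined to C6. C6 bears the trimethylsilyl group and is double-bonded to C8, and C8 is joined to the methylene carbon C9.

B: And the right-hand side?

A: An open chain with double bonds at C5-C6 and C8-C9, plus carbon monoxide. C5-C1 and C9-C1 break, C5-C6 and C8-C9 each rise to a double bond, and C6-C8 drops to a single bond. C1-O3 ends up as the triple bond of carbon monoxide.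

A: The step drawn here, read from left to right, is a cheletropic loss of carbon monoxide from a cyclic ketone to a diene.

B: How hard did the forecaster think that would be?

A: The forecaster reasoned that two strong carbon-carbon sigma bonds would have to stretch a good deal before anything was paid back. It expected the payback to come from the emerging diene conjugation and the tightening carbon-oxygen bond. It thought the methyl group on C5 and the trimethylsilyl group on C6 would help a little by stabilising the developing diene. It argued that the methyl group should also weaken C5-C1.

B: Did it expect the two bonds to go evenly?

A: It expected them out of step. The forecaster reasoned that C5-C1 should be the longer of the two at the transition state because C5 bore the methyl group and would enter the silyl-substituted alkene. It thought C9-C1 should trail because C9 was an unsubstituted methylene.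

B: And the look of the transition state?

A: The forecaster assumed an electronic reaction energy on the uphill side, which should shift the transition state toward product. The forecaster concluded that the stretched bonds and the still bound carbon monoxide would leave it central rather than late.

B: Now the calculation. Where do the energies stand?

A: The level is ωB97M-V/def2-TZVP//B3LYP-D3(BJ)/def2-SVP in the gas phase and the energies are given in electronic energy, unless something else is named; a barrier is counted from the reactant at its lowest located minimum. For the overall step the calculation has a reaction energy in electronic energy between the separate, relaxed molecules of the two sides at ωB97M-V/def2-TZVP//B3LYP-D3(BJ)/def2-SVP in the gas phase that comes to 27.6 kcal/mol.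

B: And the climb?

A: The calculation gives a barrier of 59.2 kcal/mol in electronic energy above the reactant at its lowest located minimum at ωB97M-V/def2-TZVP//B3LYP-D3(BJ)/def2-SVP in the gas phase. The blind forecast of 45.0 kcal/mol for the barrier in electronic energy above the reactant at its lowest located minimum at ωB97M-V/def2-TZVP//B3LYP-D3(BJ)/def2-SVP in the gas phase came out 14.2 kcal/mol too low.

B: Take C5-C1.

A: The path takes us from a C5-C1 distance of 1.54 Å at the reactant end of the path to a C5-C1 distance of 2.06 Å at the transition state. The forecast of 2.25 Å for C5-C1 came out 0.19 Å too long.

B: And C9-C1?

A: Here we have a C9-C1 distance of 1.53 Å at the reactant end of the path, then a C9-C1 distance of 2.23 Å at the transition state. The forecast of 2.10 Å for C9-C1 came out 0.13 Å too short, which counts as a hit. But the guess that C5-C1 would be the longer of the two, with C9-C1 trailing, did not hold: C9-C1 is the longer at the transition state.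

B: How far have the bonds come in electronic terms?

A: By bond order is meant the Wiberg bond order in the IAO basis, by charge the IAO charge, at B3LYP-D3(BJ)/def2-SVP. The optimised structure has C5-C1 with a bond order of 0.42 at the transition state and C9-C1 with a bond order of 0.35. C5-C1 has covered 56% of the way to its product bond order, and C9-C1 has covered 64% of the way to its product bond order.

B: What of the bonds that stay?

A: The carbon chain of the diene shows C5-C6 with a bond order of 1.35, C8-C9 with a bond order of 1.46 and C6-C8 with a bond order of 1.40. The departing fragment has C1-O3 with a bond order of 2.25.

B: What does the motion across the top look like?

A: The structure has a single imaginary frequency of 487i cm-1. Of the stretching of the two breaking bonds in the imaginary mode, C5-C1 makes up 57%, and of the stretching of the two breaking bonds in the imaginary mode, C9-C1 makes up 43%. Along the path the bonds change in one stage.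

B: And the carbonyl carbon?

A: Its charge goes from C1 with a charge of 0.39 e at the reactant end of the path to C1 with a charge of 0.20 e at the transition state.

B: Where, then, does the transition state sit on the path?

A: The two breaking bonds have made 60% of their change in bond order on average, with a synchronicity of 0.93 at the transition state. The blind forecast that the transition state would be central holds: the transition state is central.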